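Which bonds have to be made and which broken, named by their atom labels, in `C[C:3](C)=[O+:7][O-:1].FC(F)(F)c1cccc(C[SH:8])c1>>C[C:3](C)([O:7][OH:1])[S:8]Cc1cccc(C(F)(F)F)c1`?

As drawn, from left to right, this step is an addition of the S-H bond of a single thiol molecule across a carbonyl oxide, computed in the gas phase.

Which bonds are new on the product side, and which are gone? C3-S8 forms, joining the central carbon of the carbonyl oxide to the sulfur of the thiol. O1-H8 forms as well, and S8-H8 breaks: H8 passes from S8 to O1. C3-O7 drops to a single bond.

What is the molecule that holds C3? C3 carries two methyl groups and a double bond to O7. O7 bears a formal positive charge and is bonded to O1, the end atom of the chain. O1 bears a formal negative charge and has no other partner.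

What is the other molecule? It is a thiol built on a benzene ring. One ring carbon carries a methylene group that leads to S8, and S8 holds H8. A trifluoromethyl group stands on the ring, meta to that methylene group. This molecule carries no formal charge.

What stands on the right? A single neutral molecule holds every atom of the two on the left. C3 has four neighbours here: the two methyl groups, O7 and S8. O7 and O1 carry no formal charge, and O1 ends a hydroperoxide group with the former H8 as its hydrogen. S8 is a sulfide sulfur, bonded to C3 on one side and to the methylene group on the other.

Each reaction energy is taken between the separate, relaxed molecules of the two sides; both levels are run on one set of geometries, from B3LYP-D3(BJ)/def2-SVP; the comparison is of electronic energies in the gas phase.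

This step's reaction energy reads -33.1 kcal/mol at B3LYP/def2-SVP and -42.9 kcal/mol at B3LYP-D3(BJ)/def2-SVP; that is a shift of -9.8 kcal/mol.

Among the 92 steps counted for this class, shifts run from -9.9 kcal/mol to -7.4 kcal/mol in eight cases of ten, with a median of -8.5 kcal/mol; among those counted, this step lies inside that span.

With a further step of this class in hand, take 8.5 kcal/mol off the value at B3LYP/def2-SVP, and the result estimates that step's reaction energy at B3LYP-D3(BJ)/def2-SVP, give or take 1.4 kcal/mol, that span's farthest reach from its median; it is the shift's spread that the margin measures: how near either level comes to the true value is another matter.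

Applied to this step, the rule turns -33.1 kcal/mol into -41.6 kcal/mol (less 8.5 kcal/mol); the calculation at B3LYP-D3(BJ)/def2-SVP has -42.9 kcal/mol; the difference, 1.3 kcal/mol, is inside the margin; the rule aside, 9.8 kcal/mol separates the value at B3LYP/def2-SVP from the value at B3LYP-D3(BJ)/def2-SVP.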